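Two bonds have to be made and none broken outright in `Clc1ccc([C:6]#[N+:1][S-:3])cc1.C[C:9]#[C:7]C(F)F>>C[c:9]1[s:3][n:1][c:6](-c2ccc(Cl)cc2)[c:7]1C(F)F`: C6-C7 and S3-C9. The step drawn here, read from left to right, is a 1,3-dipolar cycloaddition of a nitrile sulfide to an alkyne.

Two molecules stand on the left. In the nitrile sulfide, C6 carries a para-chlorophenyl ring and is joined by a triple bond to N1, and N1 is joined to S3; as drawn, N1 bears a formal positive charge and S3 a formal negative one. In the alkyne, C7 and C9 are joined by a triple bond; C9 carries a methyl group and C7 a difluoromethyl group. On the right, the reacting atoms stand in one ring: S3 is bonded to N1 and to C9, N1 to C6, C6 to C7, and C7 to C9. The substituents stay where they were, the chlorophenyl ring on C6, the methyl group on C9 and the difluoromethyl group on C7. The new ring as drawn has five members: one sulfur, one nitrogen and three carbons. C6-N1 and C7-C9 are triple bonds on the left and ring bonds on the right, and the discussion stays with the two new bonds.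

Three matters are open. Where along the path does the transition state lie? How high is it? Do C6-C7 and S3-C9 change together or one after the other?

Any reading of the path needs its conventions. Energies are given in electronic energy at B3LYP-D3(BJ)/def2-SVP in the gas phase, unless something else is named, and a barrier is counted from the complex of the two partners. Charges are IAO charges and bond orders are Wiberg bond orders in the IAO basis.

Along the computed path, the things to look at are the two distances C6-C7 and S3-C9 and their bond orders. At 3% of the stretch of the path in which the bonds change the electronic energy at B3LYP-D3(BJ)/def2-SVP in the gas phase is 12.0 kcal/mol above the complex of the two partners, with C6-C7 at 2.65 Å (bond order 0.06), S3-C9 at 2.89 Å (0.08).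

Where, then, is the saddle point? The transition state lies at 25% of the stretch of the path in which the bonds change. There the pair C6-C7 and S3-C9 is the thing to read once more. At 25% of the stretch of the path in which the bonds change the electronic energy at B3LYP-D3(BJ)/def2-SVP in the gas phase is 15.5 kcal/mol above the complex of the two partners, with C6-C7 at 2.35 Å (bond order 0.21), S3-C9 at 2.69 Å (0.24). In the calculation, the height of this saddle point comes out as a 15.5 kcal/mol barrier in electronic energy above the complex of the two partners at B3LYP-D3(BJ)/def2-SVP in the gas phase. Beside it stands a 17.3 kcal/mol barrier in electronic energy above the complex of the two partners at ωB97M-V/def2-TZVP//B3LYP-D3(BJ)/def2-SVP in the gas phase. Judged by how far the bond changes have come, the transition state is early.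

How do C6-C7 and S3-C9 stand to one another at that place? At the transition state, S3-C9 and C6-C7 are about equally far along. And across the stretch as a whole, how do the two compare? C6-C7 reaches half of its change at 48% of the stretch of the path in which the bonds change, and S3-C9 reaches half of its change at 50% of that stretch. How is the profile of the path built? The path has a single stage.

Beyond the saddle point, the atoms to watch are those of the new ring, and the two distances are read once more at the far side of the stretch. At 99% of the stretch of the path in which the bonds change the electronic energy at B3LYP-D3(BJ)/def2-SVP in the gas phase is 54.9 kcal/mol below the complex of the two partners, with C6-C7 at 1.49 Å (bond order 1.16), S3-C9 at 1.84 Å (1.12). At 99% of that stretch the path is not yet at its end: the energy there lies 16.9 kcal/mol above the minimum at the product end of the path. The calculation assigns the whole step a -71.8 kcal/mol reaction energy in electronic energy between the minima at the two ends of the path at B3LYP-D3(BJ)/def2-SVP in the gas phase. B3LYP-D3(BJ)/def2-SVP puts this step's reaction energy too high: on the same geometries ωB97M-V/def2-TZVP gives -80.9 kcal/mol.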